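`[CH3:8][OH:5].Fc1cccc(C[CH:7]=[O:6])c1`

C8 is the carbon of methanol, with three hydrogens and the hydroxyl oxygen O5 on it. C7 is an aldehyde carbon, with a double bond to O6, one hydrogen and a methylene group that leads to a fluorophenyl ring. The step as drawn: `[CH3:8][OH:5].Fc1cccc(C[CH:7]=[O:6])c1>>[CH2:8]=[O:5].Fc1cccc(C[CH2:7][OH:6])c1`. The step drawn here, read from left to right, is an uncatalysed transfer of two hydrogens from an alcohol to a carbonyl group. H8-C8 breaks and H8-C7 forms; O5-H5 breaks and H5-O6 forms. C8-O5 rises to a double bond and C7-O6 drops to a single bond.

The forecaster reasoned that each side held one alcohol and one aldehyde. The forecaster argued that formaldehyde lacked any alkyl group to stabilise its carbonyl. Moving the hydrogens onto the substituted aldehyde should therefore be uphill. The forecaster thought that stretching a carbon-hydrogen bond and an oxygen-hydrogen bond at once would be costly between two neutral molecules with no metal or acid to help. The uphill balance should push the barrier further up.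

So how high is the saddle point? Energies are given in electronic energy at ωB97M-V/def2-TZVP//B3LYP-D3(BJ)/def2-SVP in the gas phase, unless something else is named, and a barrier is counted from the separated molecules. The calculation gives a barrier of 29.7 kcal/mol in electronic energy above the separated molecules at ωB97M-V/def2-TZVP//B3LYP-D3(BJ)/def2-SVP in the gas phase. The blind forecast of 40.0 kcal/mol for the barrier in electronic energy above the separated molecules at ωB97M-V/def2-TZVP//B3LYP-D3(BJ)/def2-SVP in the gas phase came out 10.3 kcal/mol too high.

That count starts from two molecules at infinite distance, and the path itself starts elsewhere. The minimum at the reactant end of the path holds the two partners as a complex, and from it the climb comes to a barrier of 38.0 kcal/mol in electronic energy above the complex of the two partners at ωB97M-V/def2-TZVP//B3LYP-D3(BJ)/def2-SVP in the gas phase. The two zeros can also be compared at the level of the geometries. Counted from the complex of the two partners the barrier in electronic energy at B3LYP-D3(BJ)/def2-SVP in the gas phase is 13.2 kcal/mol higher than counted from the separated molecules. One caution: in a basis of this size each partner borrows the other's basis functions once the two are close, which lowers the complex and the transition state by a few kcal/mol against the separated molecules (basis-set superposition).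

Now the level of theory, with the structures left alone. Keeping the structures of the saddle point and of the minima on both sides as B3LYP-D3(BJ)/def2-SVP gave them, the barrier in electronic energy above the separated molecules in the gas phase is 21.0 kcal/mol at B3LYP-D3(BJ)/def2-SVP, 28.7 kcal/mol at B3LYP/6-31G(d), 28.2 kcal/mol at M06-2X/def2-TZVP, 29.0 kcal/mol at ωB97X-D/6-311+G(d,p) and 29.7 kcal/mol at ωB97M-V/def2-TZVP. Taken one at a time against the level of the geometries, going from B3LYP-D3(BJ)/def2-SVP to B3LYP/6-31G(d)//B3LYP-D3(BJ)/def2-SVP, in electronic energy in the gas phase, raises the barrier, counted from the separated molecules, by 7.7 kcal/mol. Likewise, going from B3LYP-D3(BJ)/def2-SVP to M06-2X/def2-TZVP//B3LYP-D3(BJ)/def2-SVP, in electronic energy in the gas phase, raises the barrier, counted from the separated molecules, by 7.2 kcal/mol. The third shift is this: going from B3LYP-D3(BJ)/def2-SVP to ωB97X-D/6-311+G(d,p)//B3LYP-D3(BJ)/def2-SVP, in electronic energy in the gas phase, raises the barrier, counted from the separated molecules, by 8.0 kcal/mol.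

The continuum models come last. Going from the gas phase to a conductor-like polarizable continuum model of toluene at B3LYP-D3(BJ)/def2-SVP, in electronic energy, raises the barrier, counted from the separated molecules, by 1.2 kcal/mol. Going from the gas phase to the SMD (solvation model based on density) continuum model of toluene at B3LYP-D3(BJ)/def2-SVP, in electronic energy, moves the barrier, counted from the separated molecules, by 0.7 kcal/mol, which counts as about the same. Going from the gas phase to a conductor-like polarizable continuum model of acetonitrile at B3LYP-D3(BJ)/def2-SVP, in electronic energy, raises the barrier, counted from the separated molecules, by 2.0 kcal/mol.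

Where does the step lead? The path ends with a 7.6 kcal/mol reaction energy in electronic energy between the minima at the two ends of the path at ωB97M-V/def2-TZVP//B3LYP-D3(BJ)/def2-SVP in the gas phase. The geometry optimisation has a 9.5 kcal/mol reaction energy in electronic energy between the minima at the two ends of the path at B3LYP-D3(BJ)/def2-SVP in the gas phase. The step carries a 3.1 kcal/mol reaction energy in electronic energy between the separate, relaxed molecules of the two sides at ωB97M-V/def2-TZVP//B3LYP-D3(BJ)/def2-SVP in the gas phase. The blind forecast of 6.0 kcal/mol for the reaction energy in electronic energy between the separate, relaxed molecules of the two sides at ωB97M-V/def2-TZVP//B3LYP-D3(BJ)/def2-SVP in the gas phase came out 2.9 kcal/mol too high.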